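`[C@H]1([C@H](C(=O)C[C@H]([N:3]1CC=C)c1ccccn1)C(OC)=O)c1ccccn1.[CH3:9][Cl:5]`

The bonds to make and break are N3-C9, which forms, and C9-Cl5, which breaks, in the step drawn as `[C@H]1([C@H](C(=O)C[C@H]([N:3]1CC=C)c1ccccn1)C(OC)=O)c1ccccn1.[CH3:9][Cl:5]>>C=CC[N@+:3]1([CH3:9])[C@H](c2ccccn2)[C@@H](C(=O)OC)C(=O)C[C@H]1c1ccccn1.[Cl-:5]`. As drawn, the step is an SN2 attack on an alkyl halide by a tertiary amine. On the left, N3 stands in a six-membered ring and carries an allyl group, and the ring carbons carry two pyridyl groups, a methyl ester group and a ketone oxygen. On the right, N3 has four bonds to carbon and a positive charge, and chloride stands alone with its negative charge. C9 is the methyl carbon, and it changes partners from Cl5 to N3.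

A synthetic chemist asks for one figure for this step, the height of its barrier, and one and the same saddle point can be quoted in several ways. Which kind of energy is meant? From where is it counted? How far apart do the quoted figures lie?

Before any figure comes the setting: gas-phase electronic energy, with barriers counted from the separated molecules, where nothing else is named. OrbMol v2 (a neural network potential) yielded energies and structures. On those terms this step has a 28.5 kcal/mol barrier above the separate molecules, in electronic energy. One initial conformer lies behind the barrier.

Now the kind of energy: what happens to that figure once the vibrations enter the count? The free energy used here treats the low modes after Grimme: the entropy of each vibration lies between that of a harmonic oscillator and that of a free rotor, the softer the vibration the closer to the rotor, while zero-point energy and enthalpy stay harmonic. On the scale of free energy (298 K, 1 atm, low modes after Grimme), the barrier from the separate molecules is 13.7 kcal/mol above its value in electronic energy. The step then stands at a 42.2 kcal/mol barrier above the separated molecules, in free energy.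

Then the zero of the count: is it the two molecules apart, or the two partners lying in contact as one unit? For the second zero the calculation returns a 34.4 kcal/mol barrier above the partners' complex, in electronic energy. Counting from the partners' complex instead of the separate molecules puts 5.9 kcal/mol on the electronic barrier. The remaining figure for this saddle point is a 36.9 kcal/mol barrier above the partners' complex, in free energy. The potential imitates ωB97M-V in def2-TZVPD.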